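`CC(C)[C:2]1([Se@:7](C)=[O:5])CCC[CH2:8]1>>CC(C)[C:2]1=[CH:8]CCC1.C[Se:7][OH:5]`

`C[Se@:7](=[O:5])[C:2]1(c2c(F)c(F)c(F)c(F)c2F)CCC[CH2:8]1>>C[Se:7][OH:5].Fc1c(F)c(F)c([C:2]2=[CH:8]CCC2)c(F)c1F`

Taken from left to right as drawn, the one reaction is a selenoxide syn elimination and so is the other.

In the isopropyl member and the pentafluorophenyl member alike, the left-hand side is a single molecule built on a five-membered carbon ring. Ring atom C2 carries Se7, which bears a methyl group and O5, and the adjacent ring atom C8 carries H8. The right-hand side of each holds two molecules. One is a cyclopentene, with its double bond between C2 and C8. The other is a small selenium compound in which Se7 bears the methyl group and O5, and O5 bears the former H8. The new bond on the right-hand side is H8-O5. Gone from it are H8-C8 and C2-Se7. C8-C2 rises to a double bond. Se7-O5 is drawn double on the left-hand side and single on the right-hand side. The one group that is changed stands on C2: the isopropyl member has an isopropyl group there, attached through its middle carbon, and the pentafluorophenyl member has a benzene ring carrying five fluorine atoms, attached through the ring carbon that bears no fluorine. On the left-hand side this group sits directly on C2, an atom whose bonds change, beside Se7 and next to C8. On the right-hand side it sits on C2 at one end of the double bond of the cyclopentene, and the selenium compound holds no part of it.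

Right-hand side less left-hand side, taken between the separate, relaxed molecules of the two sides: that is either member's reaction energy; a difference of 1.0 kcal/mol or less is too close to call; above that, the lower reaction energy is the more negative or less positive one; the four reaction energies are electronic energies, computed for the gas phase; at neither level is a structure relaxed again: reactants and products stand as optimised at B3LYP-D3(BJ)/def2-SVP.

At B3LYP-D3(BJ)/def2-SVP the reaction energy of the isopropyl member is 0.7 kcal/mol and that of the pentafluorophenyl member -1.9 kcal/mol, so that the pentafluorophenyl member lies 2.6 kcal/mol lower.

At ωB97M-V/def2-TZVP the isopropyl member shows a reaction energy of -0.2 kcal/mol, the pentafluorophenyl member one of -4.4 kcal/mol; the two differ by 4.2 kcal/mol, with the pentafluorophenyl member the lower.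

On paper, the pentafluorophenyl member's reaction forwards and the isopropyl member's backwards add up to an exchange, whose energy is the pentafluorophenyl member's reaction energy less the isopropyl member's.

The isopropyl member's reaction energy shifts by -0.9 kcal/mol between B3LYP-D3(BJ)/def2-SVP and ωB97M-V/def2-TZVP; the pentafluorophenyl member's shifts by -2.5 kcal/mol; that takes the difference from -2.6 kcal/mol to -4.2 kcal/mol: a change of 1.6 kcal/mol.

The count for this class covers 60 pairs built from 61 reactions: a pair's difference changes by a median of 0.6 kcal/mol, against 0.5 kcal/mol for a reaction energy alone, both as sizes; in eight pairs out of ten the change is 1.5 kcal/mol or less; for the 45 pairs that can be ranked at B3LYP-D3(BJ)/def2-SVP, the ranking at ωB97M-V/def2-TZVP is the same in 36, reversed in none and too close to call in 9; this pair was itself counted.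

For a pair of the class that was not counted, take the difference at ωB97M-V/def2-TZVP to be its value at B3LYP-D3(BJ)/def2-SVP: within 1.5 kcal/mol of that value eight times out of ten; the lower member stays the lower in 36 of 45 pairs that can be ranked; in this class one reaction energy alone shifts no more than a difference changes: 0.5 kcal/mol against 0.6 kcal/mol in the median; the accuracy of either level is not what these counts test.

Held against that rule, this pair's difference changes by 1.6 kcal/mol, outside the rule's 1.5 kcal/mol; the pentafluorophenyl member stays the lower member, at B3LYP-D3(BJ)/def2-SVP and at ωB97M-V/def2-TZVP.

How often such an estimate holds was counted on some computed cases of the class; for further cases it may hold less often.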